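A careful reader starts by asking what the forecaster could see, and what not. It could see the drawn structures, the bonds that change, the level and the medium; it could see no number of the calculation. The reaction as drawn is `[H]/[N:7]=[CH:3]/N.CC(C)[N:6]([NH2:8])[CH3:1]>>[H]/[N:8]=[N:6]/C(C)C.N[CH:3]([NH2:7])[CH3:1]`. Here partner A is `CC(C)[N:6]([CH3:1])[NH2:8]`, which bears C1, H8, N6 and N8, and partner B is `[H]/[N:7]=[CH:3]/N`, which bears C3 and N7.

What can be read off the drawing? In partner A, N6 carries the methyl carbon C1, an isopropyl group and N8, and N8 carries H8. In partner B, C3 carries an amino group and is doubly bonded to N7. Across the arrow, C3-C1 forms and N7-H8 forms, while C1-N6 breaks and H8-N8 breaks. N6-N8 rises to a double bond and C3-N7 drops to a single bond. The six atoms C1, N6, N8, H8, N7 and C3 make up the ring of the transition state. None of this says how high the climb is, or where the saddle point lies between the two ends.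

The forecaster pictured an ene-like transfer, with a methyl group in the place of the migrating hydrogen. The forecaster reasoned that the decisive feature would be the migration of a saturated carbon. Hydrogen should shuttle cheaply through a nearly linear arrangement. A methyl group would have to pass through a planar arrangement with partial bonds to both N6 and C3, and that should be costly. The forecaster judged that the transferring carbon would get no relief from conjugation. The amino group on C3 should make that carbon less electrophilic, and the new carbon-carbon bond should cost slightly more for it. From these costs it guessed a figure for the barrier. The methyl should sit roughly midway between its old and new partners, and the forming C3-C1 bond should still be long. The forecaster expected the hydrogen transfer to be further along, since it should be the easier of the two. The forecaster concluded that the geometry would be balanced between reactant and product, so the transition state would be central.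

What has to be known now is the height of the climb, and for that the energies need a footing. What follows is electronic energy at ωB97M-V/def2-TZVP on geometries from B3LYP-D3(BJ)/def2-SVP in the gas phase wherever nothing else is named, with each barrier counted from the complex of the two partners.

What does the step cost from end to end? The calculation has a reaction energy of 3.0 kcal/mol in electronic energy between the minima at the two ends of the path at ωB97M-V/def2-TZVP//B3LYP-D3(BJ)/def2-SVP in the gas phase. And the climb between those ends? It comes out as a barrier in electronic energy above the complex of the two partners at ωB97M-V/def2-TZVP//B3LYP-D3(BJ)/def2-SVP in the gas phase that comes to 87.8 kcal/mol. The blind forecast of 48.0 kcal/mol for the barrier in electronic energy above the complex of the two partners at ωB97M-V/def2-TZVP//B3LYP-D3(BJ)/def2-SVP in the gas phase lies 39.8 kcal/mol under the calculated value.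

Does one saddle point connect the two ends? The optimised structure has a single imaginary frequency of 570i cm-1, and the path runs in one stage.

Now the methyl carbon on its way to C3. The computed path has C3-C1 at 1.53 Å at the product end of the path and C3-C1 at 2.59 Å at the transition state. For this distance, the forecast of 2.15 Å for C3-C1 is 0.44 Å shorter than the calculated value.

And the hydrogen on its way to N7? Here the optimised structures give N7-H8 at 1.02 Å at the product end of the path and N7-H8 at 1.14 Å at the transition state. The forecast of 1.30 Å for N7-H8 is 0.16 Å longer than the calculated value.

What of the two bonds that must break? The old bond of the methyl carbon shows C1-N6 at 1.45 Å at the reactant end of the path and C1-N6 at 2.30 Å at the transition state. The bond from N8 to its hydrogen shows H8-N8 at 1.03 Å at the reactant end of the path and H8-N8 at 1.48 Å at the transition state.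

Lengths leave the electrons open. For those, the charges are IAO charges and the bond orders are of Wiberg's kind, in the IAO basis, at B3LYP-D3(BJ)/def2-SVP. The frontier orbitals come next: the gap from the HOMO of partner B to the LUMO of partner A at B3LYP-D3(BJ)/def2-SVP, 7.6 eV, is larger than the gap from the HOMO of partner A to the LUMO of partner B at B3LYP-D3(BJ)/def2-SVP, 6.8 eV. Which way has charge moved at the saddle point? Partner A has taken up 0.23 e of charge at the transition state, and partner B has given up 0.23 e of charge at the transition state.

What of the two bonds that change in order alone? The saddle point carries an N6-N8 bond order of 1.55 at the transition state and a C3-N7 bond order of 1.41.

How far has each of the four forming and breaking bonds come? C3-C1 stands at 25% of its change in bond order, and N7-H8 stands at 67% of its change in bond order. C1-N6 stands at 63% of its change in bond order, and H8-N8 stands at 69% of its change in bond order. How do they run along the path? Along the path H8-N8 and N7-H8 change together, and along the path C3-C1 lags behind H8-N8. Which atoms carry the motion through the saddle point? Of the stretching of the four forming and breaking bonds in the imaginary mode, H8-N8 makes up 58%. Over all four bonds, the four forming and breaking bonds have made 56% of their change in bond order on average at the transition state, and the calculation gives a synchronicity of 0.82 at the transition state.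

Where, then, does the saddle point lie between the two ends? The blind forecast that the transition state would be central holds: the saddle point is central.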